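The bonds to make and break, by label, in `CC(=O)[C@@H:8](C)[CH2:9][N+:7](C)(C)[O-:5]>>CC(=O)[C:8](C)=[CH2:9].C[N:7](C)[OH:5]`: H8-O5 forms, H8-C8 breaks, C9-N7 breaks. The step drawn here, read from left to right, is a Cope elimination. The reactant `CC(=O)[C@@H:8](C)[CH2:9][N+:7](C)(C)[O-:5]` is an amine oxide, overall neutral, with formal charges on two neighbouring atoms. N7 is positive and bears two methyl groups, O5 and the methylene carbon C9. O5 is negative and bears N7 alone. C9 is joined to C8, a stereocentre that bears H8, a methyl group and an acetyl group. O5 takes H8 from C8, and N7 parts from C9 in the same step. C8-C9 rises to a double bond, which gives the enone `[CH2:9]=[C:8](C)C(C)=O`: C9 is now a terminal methylene carbon, and the new double bond stands next to the carbonyl group. The second product `C[N:7](C)[OH:5]` is a neutral hydroxylamine, with the new bond H8-O5 and no formal charges left. The transition state is s-cis: the oxygen of the carbonyl group on C8 stands on the same side of its bond to C8 as the forming double bond C8-C9. Electronic energies in the gas phase, barriers from the reactant at its lowest located minimum; both levels on geometries from B3LYP-D3(BJ)/def2-SVP. 8.4 kcal/mol at B3LYP/def2-SVP, 9.5 kcal/mol at B3LYP-D3(BJ)/def2-SVP: this step's barrier moves by +1.1 kcal/mol between the two. The 58 steps of its class computed alike show +0.6 kcal/mol in the median for that change, eight of ten between -0.2 kcal/mol and +1.3 kcal/mol: this step lies inside that span. The class's median move, +0.6 kcal/mol, is smaller than the allowance, so it is the allowance that counts; the barrier at B3LYP-D3(BJ)/def2-SVP of a next step computed alike is estimated by its barrier at B3LYP/def2-SVP with the class's median added, give or take 0.8 kcal/mol: of the steps counted, eight of ten or more bear that out. 1.1 kcal/mol is this step's miss with nothing added, 0.5 kcal/mol its miss with the median added (8.4 kcal/mol gives 9.0 kcal/mol, against 9.5 kcal/mol at B3LYP-D3(BJ)/def2-SVP); the second is within the allowance. This step is itself among the 58 steps counted.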